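`C/[C:7](C(N)=O)=[C:1](/[OH:3])[CH2:6]C`

Take the bond to be made, C6-C7, and the bond to be broken, C6-C1, and find both in the reaction as drawn: `C/[C:7](C(N)=O)=[C:1](/[OH:3])[CH2:6]C>>[H]/[O+:3]=[C-:1]\[C:7](C)(C(N)=O)[CH2:6]C`. Sorted by what happens to the bonds, this step stands with steps that start from one molecule, from a public data set, recomputed at one level, in which likewise a carbon-carbon bond forms, a carbon-carbon bond breaks, a carbon-oxygen single bond becomes a double bond and a carbon-carbon double bond becomes a single bond. Of a structure only the changing bonds, and which of them have an atom in common, decide on membership; 10 non-hydrogen atoms is the largest member's size.

What is the starting molecule? It is an open-chain enol with a carbon-carbon double bond between C1 and C7. C1 carries the hydroxy group, through O3, and an ethyl group whose methylene end is C6. C7 carries a methyl group and a primary amide group. Which atom do the two bonds named at the outset have in common? That atom is C6, the methylene end of the ethyl group. What do the reacting atoms do at the saddle point? There C1, C6 and C7 make up a three-membered ring, and O3 lies outside it. In the same step, C1-O3 rises to a double bond and C1-C7 drops to a single bond. And what is new in the product? C7 is a quaternary carbon bearing the methyl, ethyl and amide groups as well as C1. C1 has C7 and O3 as its neighbours and bears a formal negative charge. O3 bears a hydrogen and a formal positive charge.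

In this class one molecule passes through the saddle point; its barriers here are measured from the minimum at the reactant end of the path, at B3LYP-D3(BJ)/def2-SVP, gas phase, on that level's own geometries and harmonic frequencies. Zero-point energy is what a molecule's vibrations keep at absolute zero; a barrier takes in its change from starting point to saddle point. This step has an electronic barrier of 93.4 kcal/mol; with zero-point energy it stands at 91.3 kcal/mol: a correction of -2.1 kcal/mol. 65 of this class's steps give a median correction of -1.9 kcal/mol; their middle four fifths span -2.5 kcal/mol to -1.4 kcal/mol; the step told here lies inside that range. Taking 1.9 kcal/mol off the electronic barrier of each of these steps gave the one with zero-point energy to within 0.6 kcal/mol in at least four cases in five: the margin to keep. The rule's answer for this step is 91.5 kcal/mol, the calculated barrier 91.3 kcal/mol; they part by 0.2 kcal/mol: inside the margin.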